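`COC(=O)C[N+:6](=[CH2:1])[O-:9].C[C:4]#[C:2]Br`

In both reactions the partner is the same alkyne, with bromine on C2 and a methyl group on C4. The other molecule is a nitrone: C1 is a methylene end doubly bonded to N6, which carries a formal positive charge, and N6 also holds O9, which carries a formal negative charge. The one group that varies stands on N6. That atom gains no new bond, yet it is bonded to C1 and O9, the two nitrone atoms that do. Both groups reach N6 through a methylene; beyond it one member has a methyl ester and the other a methyl group. The (methoxycarbonyl)methyl member reacts as `COC(=O)C[N+:6](=[CH2:1])[O-:9].C[C:4]#[C:2]Br>>COC(=O)C[N:6]1[CH2:1][C:2](Br)=[C:4](C)[O:9]1`, and the ethyl member reacts as `CC[N+:6](=[CH2:1])[O-:9].C[C:4]#[C:2]Br>>CC[N:6]1[CH2:1][C:2](Br)=[C:4](C)[O:9]1`. C1-C2 and O9-C4 form, C1-N6 drops to a single bond, and the triple bond C2-C4 becomes a double bond.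

The forecaster reasoned that the ester group would draw electron density away from the nitrone carbon and oxygen. It reasoned that the nitrone would supply the filled orbital towards the alkyne, and that this withdrawal would widen the orbital gap and raise the barrier. The ethyl group was thought to be mildly donating. The forecaster expected the methylene to insulate the ester. It expected the ethyl member to have the lower barrier, and it guessed a figure for the gap.

The level is ωB97M-V/def2-TZVP//B3LYP-D3(BJ)/def2-SVP in the gas phase and the energies are given in electronic energy, unless something else is named; a barrier is counted from the separated molecules. On the direction of the effect, the blind forecast that the ethyl member would have the lower barrier does not hold: the barrier in electronic energy above the separated molecules at ωB97M-V/def2-TZVP//B3LYP-D3(BJ)/def2-SVP in the gas phase for the (methoxycarbonyl)methyl member, 9.5 kcal/mol, is lower than that for the ethyl member, 12.3 kcal/mol. The blind forecast of 1.3 kcal/mol for the gap by which the ethyl member would lie below the other, both barriers taken in electronic energy above the separated molecules at ωB97M-V/def2-TZVP//B3LYP-D3(BJ)/def2-SVP in the gas phase, came out 4.1 kcal/mol too large. Read as one change at N6, the barrier in electronic energy above the separated molecules at ωB97M-V/def2-TZVP//B3LYP-D3(BJ)/def2-SVP in the gas phase of the (methoxycarbonyl)methyl member lies 2.8 kcal/mol below that of the ethyl member.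

What do the two transition states look like, each with its ring of five reacting atoms? How far have C1-C2 and O9-C4 come in each? The bond orders are of Wiberg's kind, in the IAO basis, at B3LYP-D3(BJ)/def2-SVP. The two members are about the same in the mean share of their change in bond order that the two forming bonds have made, the share of its change in bond order that C1-C2 has made, the share of its change in bond order that O9-C4 has made and the synchronicity, all at the transition state. As for the position along the path, the transition state is early in both members.

The step ends in a five-membered ring of N6, O9, C1, C2 and C4, with bromine on C2 and a methyl group on C4. For the two products, the reaction energy in electronic energy between the separate, relaxed molecules of the two sides at ωB97M-V/def2-TZVP//B3LYP-D3(BJ)/def2-SVP in the gas phase for the ethyl member, -56.5 kcal/mol, is higher than that for the (methoxycarbonyl)methyl member, -60.1 kcal/mol. Finally, for the two barriers as the geometry optimisations themselves give them, the barrier in electronic energy above the separated molecules at B3LYP-D3(BJ)/def2-SVP in the gas phase for the (methoxycarbonyl)methyl member, 3.8 kcal/mol, is lower than that for the ethyl member, 7.2 kcal/mol.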